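`O=C1C=CC2(C=C1)OC[C@@H](c1cccc(-c3cc[c:3]([I:1])cc3)c1)O2.[Cu:4]<-1(<-[n]2ccccc2-c2[n]1cccc2)[N:2]1CCCC1=O`

Where does this aryl iodide sit, and what does the copper complex do with it? The organic partner carries I1 on C3 of a biaryl, and the other ring of that biaryl holds a dioxolane spiro-joined to a cyclohexadienone. Here it stands with its copper partner, and with the form in which the pair ends: `O=C1C=CC2(C=C1)OC[C@@H](c1cccc(-c3cc[c:3]([I:1])cc3)c1)O2.[Cu:4]<-1(<-[n]2ccccc2-c2[n]1cccc2)[N:2]1CCCC1=O>>[Cu:4]<-1([N:2]2C(CCC2)=O)([c:3]2ccc(-c3cc([C@H]4OC5(C=CC(=O)C=C5)OC4)ccc3)cc2)(<-[n]2c(-c3cccc[n]31)cccc2)[I:1]`

At the start the two molecules form a single complex. The origin of both geometries and energies is OrbMol v2 (a neural network potential). At the start the aryl halide lies beside the complex and is not bound to Cu4, so the barrier holds its whole approach. The ligands of Cu4 at the start include bipyridine and a deprotonated pyrrolidinone. N2 belongs to a lactam ring and is bonded to its carbonyl carbon, and the bipyridine holds the metal through the nitrogens of its joined rings. What happens here is an oxidative addition of an aryl halide to a neutral copper complex. As the drawing has it, Cu4-C3 and Cu4-I1 form, and C3-I1 breaks. In the final form Cu4 carries C3, I1, N2 and the bipyridine together. The complex was taken as a singlet throughout.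

The forecaster was given the structures, the type of step, the method and a remark on the start, but no number. The forecaster read the metal as an electron-rich copper centre, held by neutral bipyridine and the anionic amide nitrogen N2. It took the amide as the main donor pushing electrons into the carbon-iodine antibonding orbital, yet saw that its charge leaked into the lactam carbonyl, and it gave the bipyridine, an electron acceptor, only a modest part. Copper's filled, contracted d shell resisted oxidation, it reasoned, so the step looked uphill with a substantial barrier, and the new Cu4-C3 and Cu4-I1 bonds of the crowded product only partly repaid the broken C3-I1 bond. The remote biaryl substituent seemed to do little to C3, while the spiro-dienone ketal, far from the reacting site, might add some dispersion contact in the starting minimum and, with nothing around the molecule to shelter a polar saddle point, push the barrier up a little. For the saddle point it pictured copper reaching the ipso carbon and iodine together, and an uphill step suggested a fairly late one, with Cu4-C3 almost formed and C3-I1 well stretched.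

What happens to the bond that breaks? C3-I1 is 2.09 Å in the starting form, 2.45 Å at the top of the barrier and 3.00 Å in the final form. And the new bonds on the metal? Cu4-C3 is 2.02 Å at the top of the barrier and 1.90 Å in the final form, and Cu4-I1 passes from 2.51 Å at the top of the barrier to 2.48 Å in the final form. What about the amide nitrogen? Cu4-N2 runs from 1.97 Å at the top of the barrier to 1.91 Å in the final form. How do the angles at the metal move? The angle C3-Cu4-I1 passes from 64° at the top of the barrier to 85° in the final form, and at the top of the barrier the angle N2-Cu4-C3 is 93°, in the final form 87°.

OrbMol v2 imitates ωB97M-V/def2-TZVPD, and a small network trained at this level on like steps corrected the electronic energies. What does the step cost? Counting starts at the starting form, with gas-phase electronic energy. The pair has to clear a 30.0 kcal/mol barrier. The barrier counts from one conformer and arrangement of the partners, and a lower one is not ruled out. The step ends 26.0 kcal/mol above its start, which leaves 4.0 kcal/mol for the reverse step.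

Now set the forecast beside these results. For the barrier the guess stood at 28.0 kcal/mol, 2.0 kcal/mol too low. On the end minus the start the forecaster said 14.0 kcal/mol, which is 12.0 kcal/mol too low. The guess of 1.98 Å for Cu4-C3 in the transition state came out 0.04 Å too short. On C3-I1 at the saddle the forecaster offered 2.36 Å, which is 0.09 Å too short. Just this one step of the cycle was computed. One nitrogen of the chelating ligand is held only loosely by copper once this step has ended.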